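I start with the diene, `C[C:7]([CH:5]=[CH2:9])=[CH2:4]`. A methyl group sits on C7. C7 carries the methylene end C4 through a double bond. C5 is the other inner carbon, with a hydrogen and no substituent, and it carries the second methylene end, C9. So one diene end lies next to the methyl-bearing carbon, and the other lies one carbon removed from it.

Now the partner, `CN(C)C(=O)C[CH:8]=[O:2]`. C8 is the aldehyde carbon, double-bonded to O2. Beside C8 stands a methylene group, and that methylene carries the dimethylamide group. The reacting pair on this side is C8 and O2, one carbon and one oxygen, and the two diene ends are not alike. That gives me a fork.

One pairing joins C4 to C8 and C9 to O2. This is the meta pairing: `C[C:7]([CH:5]=[CH2:9])=[CH2:4].CN(C)C(=O)C[CH:8]=[O:2]>>CN(C)C(=O)C[C@H:8]1[CH2:4][C:7](C)=[CH:5][CH2:9][O:2]1`. The other joins C9 to C8 and C4 to O2. This is the para pairing: `C[C:7]([CH:5]=[CH2:9])=[CH2:4].CN(C)C(=O)C[CH:8]=[O:2]>>CN(C)C(=O)C[C@@H:8]1[CH2:9][CH:5]=[C:7](C)[CH2:4][O:2]1`. Two bonds form either way, and C8, O2, C4, C7, C5 and C9 end up in one six-membered ring. In the drawn product, C5-C7 rises to a double bond, while C4-C7, C5-C9 and C8-O2 each drop to a single bond. Each pairing also goes by two names, exo and endo. I now have four paths from the same two molecules.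

My questions are plain. How far has each new bond come at each transition state? How high is each barrier? Which pairing and which name go with the smallest barrier?

I need a yardstick for bond progress, and here it is: bond orders are Wiberg bond orders in the IAO basis, at B3LYP-D3(BJ)/def2-SVP. I also need a common zero for the energies: unless something else is named, barriers are counted from the separated molecules and given in electronic energy, in the gas phase, at ωB97M-V/def2-TZVP//B3LYP-D3(BJ)/def2-SVP.

I take exo meta. Its saddle point has 2.02 Å for C4-C8 and 2.12 Å for C9-O2 at the transition state of the exo meta path. On this path, C4-C8 has covered 49% of the way to its product bond order, and C9-O2 has covered 32% of the way to its product bond order. The path has a barrier of 22.8 kcal/mol in electronic energy above the separated molecules at ωB97M-V/def2-TZVP//B3LYP-D3(BJ)/def2-SVP in the gas phase on the exo meta path.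

Endo meta makes the same two bonds. Its saddle point has 2.01 Å for C4-C8 and 2.10 Å for C9-O2 at the transition state of the endo meta path. Here, C4-C8 has covered 49% of the way to its product bond order, and C9-O2 has covered 32% of the way to its product bond order. This path has a barrier of 24.1 kcal/mol in electronic energy above the separated molecules at ωB97M-V/def2-TZVP//B3LYP-D3(BJ)/def2-SVP in the gas phase on the endo meta path.

I switch to the para pairing, with exo para. The optimised structure has 2.05 Å for C9-C8 and 2.07 Å for C4-O2 at the transition state of the exo para path. In it, C9-C8 has covered 48% of the way to its product bond order, and C4-O2 has covered 35% of the way to its product bond order. This path shows a barrier of 25.1 kcal/mol in electronic energy above the separated molecules at ωB97M-V/def2-TZVP//B3LYP-D3(BJ)/def2-SVP in the gas phase on the exo para path.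

Endo para remains. Its saddle point has 2.03 Å for C9-C8 and 2.07 Å for C4-O2 at the transition state of the endo para path. There, C9-C8 has covered 48% of the way to its product bond order, and C4-O2 has covered 35% of the way to its product bond order. This path comes to a barrier of 26.5 kcal/mol in electronic energy above the separated molecules at ωB97M-V/def2-TZVP//B3LYP-D3(BJ)/def2-SVP in the gas phase on the endo para path.

All four barriers now stand, and I can settle the comparison. The exo meta path is favoured over the endo meta path, of the paths computed. Going from the exo meta path to the endo meta path raises the barrier in electronic energy above the separated molecules at ωB97M-V/def2-TZVP//B3LYP-D3(BJ)/def2-SVP in the gas phase by 1.3 kcal/mol, from 22.8 kcal/mol to 24.1 kcal/mol. I set the para paths beside the same reference. Going from the exo meta path to the exo para path raises the barrier in electronic energy above the separated molecules at ωB97M-V/def2-TZVP//B3LYP-D3(BJ)/def2-SVP in the gas phase by 2.3 kcal/mol, from 22.8 kcal/mol to 25.1 kcal/mol. Going from the exo meta path to the endo para path raises the barrier in electronic energy above the separated molecules at ωB97M-V/def2-TZVP//B3LYP-D3(BJ)/def2-SVP in the gas phase by 3.7 kcal/mol, from 22.8 kcal/mol to 26.5 kcal/mol. Across the whole set I read a range of 3.7 kcal/mol between the lowest and the highest value of the barrier in electronic energy above the separated molecules at ωB97M-V/def2-TZVP//B3LYP-D3(BJ)/def2-SVP in the gas phase in the series.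

What sets the transition states apart? I ask about position along the path. The transition state is central in all four paths. Which new bond has come further on the meta paths? C4-C8 is further along than C9-O2 at the transition state of the exo meta path. C4-C8 is further along than C9-O2 at the transition state of the endo meta path.

What about the product sides? In rising order of the reaction energy in electronic energy between the separate, relaxed molecules of the two sides at ωB97M-V/def2-TZVP//B3LYP-D3(BJ)/def2-SVP in the gas phase: the endo para path, -29.3 kcal/mol, and the endo meta path, -29.0 kcal/mol, and the exo meta path, -29.0 kcal/mol, and the exo para path, -28.7 kcal/mol, about the same.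

I take the meta pair again, at the level used for the geometries. The exo meta path comes to a barrier of 16.4 kcal/mol in electronic energy above the separated molecules at B3LYP-D3(BJ)/def2-SVP in the gas phase on the exo meta path. The endo meta path comes to a barrier of 18.4 kcal/mol in electronic energy above the separated molecules at B3LYP-D3(BJ)/def2-SVP in the gas phase on the endo meta path.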